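Start with what hangs on the reacting atoms. In `CC[C:7]#[N+:9][CH2-:8]`, C7 carries an ethyl group and a triple bond to N9, and N9 carries C8, a methylene end drawn with a formal negative charge. The other molecule is `O=[N+]([O-])[C:6]1=[CH:5]CCC1`, a ring of five carbons. Its double bond joins C6, which carries the nitro group, to C5, which carries one hydrogen. Each molecule offers two carbons, and those four atoms can pair in two ways.

Pair them one way and you get `CC[C:7]#[N+:9][CH2-:8].O=[N+]([O-])[C:6]1=[CH:5]CCC1>>CC[C:7]1=[N:9][CH2:8][C@:6]2([N+](=O)[O-])CCC[C@H:5]12`. Here C7-C5 and C8-C6 form. This is the nitro-bearing carbon at unsubstituted carbon path: C6 ends up bonded to C8, the methylene end with only hydrogens on it. Pair them the other way and you get `CC[C:7]#[N+:9][CH2-:8].O=[N+]([O-])[C:6]1=[CH:5]CCC1>>CC[C:7]1=[N:9][CH2:8][C@H:5]2CCC[C@@:6]12[N+](=O)[O-]`. Here C7-C6 and C8-C5 form. This is the nitro-bearing carbon at substituted carbon path: C6 ends up bonded to C7, the carbon with the ethyl group. On either path C5-C6 drops to a single bond and C7-N9 drops to a double bond. Both products carry a new ring of five atoms, fused to the old one. For anyone planning a synthesis, the difference between them is the neighbour of the carbon that holds the nitro group.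

From the structures alone, the forecaster reasoned that C8 would be the nucleophilic end of the ethyl-bearing molecule and C7 the electrophilic end, which is probably mistaken: in a nitrile ylide like this one, the nucleophilic end is usually the nitrile carbon, C7. The forecaster reasoned that the nitro group would pull electron density from the double bond and leave C5 as the site a nucleophile should attack. On the forecaster's premises, the best match should then be C8 with C5 and C7 with C6. The forecaster thought that the other pairing would fight the polarization of both molecules. The forecaster expected that the nitro-bearing carbon at substituted carbon path would have the lower barrier.

Here the level is ωB97M-V/def2-TZVP//B3LYP-D3(BJ)/def2-SVP in the gas phase, energies are told in electronic energy and a barrier is measured from the separated molecules, save where something else is named. The blind forecast that the nitro-bearing carbon at substituted carbon path would have the lower barrier does not hold: the barrier in electronic energy above the separated molecules at ωB97M-V/def2-TZVP//B3LYP-D3(BJ)/def2-SVP in the gas phase on the nitro-bearing carbon at substituted carbon path, -1.7 kcal/mol, and that on the nitro-bearing carbon at unsubstituted carbon path, -2.2 kcal/mol, are about the same.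

What does each path look like at its transition state? The computed saddle point on the path to `CC[C:7]1=[N:9][CH2:8][C@:6]2([N+](=O)[O-])CCC[C@H:5]12` has 2.33 Å for C7-C5 and 2.84 Å for C8-C6 at the transition state of the nitro-bearing carbon at unsubstituted carbon path. The saddle point on the path to `CC[C:7]1=[N:9][CH2:8][C@H:5]2CCC[C@@:6]12[N+](=O)[O-]` has 2.54 Å for C7-C6 and 2.51 Å for C8-C5 at the transition state of the nitro-bearing carbon at substituted carbon path.

With both saddle points in view, back to the energies. Set side by side in the calculation, the barrier in electronic energy above the separated molecules at ωB97M-V/def2-TZVP//B3LYP-D3(BJ)/def2-SVP in the gas phase of the nitro-bearing carbon at unsubstituted carbon path and that of the nitro-bearing carbon at substituted carbon path lie 0.5 kcal/mol apart, which counts as about the same. The nitro-bearing carbon at unsubstituted carbon path and the nitro-bearing carbon at substituted carbon path lie too close to name a winner.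

Distances are one yardstick for the two saddle points, and bond order is another. By bond order is meant the Wiberg bond order in the IAO basis, at B3LYP-D3(BJ)/def2-SVP. Read that way, the mean share of their change in bond order that the two forming bonds have made at the transition state of the nitro-bearing carbon at substituted carbon path, 18%, and that at the transition state of the nitro-bearing carbon at unsubstituted carbon path, 15%, are about the same. As for where the saddle points sit along the reaction, the transition state is early in both paths. How evenly do the two new bonds share the work at each saddle point? Here the computed structures give an answer: the synchronicity at the transition state of the nitro-bearing carbon at substituted carbon path, 0.69, is larger than that at the transition state of the nitro-bearing carbon at unsubstituted carbon path, 0.60.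

Now the products. The reaction energy in electronic energy between the separate, relaxed molecules of the two sides at ωB97M-V/def2-TZVP//B3LYP-D3(BJ)/def2-SVP in the gas phase on the nitro-bearing carbon at unsubstituted carbon path, -81.7 kcal/mol, is lower than that on the nitro-bearing carbon at substituted carbon path, -80.4 kcal/mol.

Last, a second look at the two barriers. The barrier in electronic energy above the separated molecules at B3LYP-D3(BJ)/def2-SVP in the gas phase on the nitro-bearing carbon at substituted carbon path, -6.0 kcal/mol, and that on the nitro-bearing carbon at unsubstituted carbon path, -6.2 kcal/mol, are about the same.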